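The reactant side is one open chain: an acetyl group, methyl on a carbonyl carbon, joined through an ester oxygen to a nitrogen that bears one hydrogen and a cyano group. The whole step is `C[C:1](O[NH:5][C:4]#N)=[O:9]>>C[C@:1]1([O:9][C:4]#N)O[NH:5]1`. N5-C1 forms, C4-O9 forms and N5-C4 breaks; the product side is drawn with a three-membered ring of carbon, nitrogen and oxygen, and the cyano group now hangs on oxygen.

Atom by atom, the IAO charge, at B3LYP-D3(BJ)/def2-SVP, in e at the reactant end of the path, then at the transition state, then at the product end: C1 0.53, 0.53, 0.50; O9 -0.39, -0.41, -0.29; C4 0.20, 0.23, 0.30; N5 -0.17, -0.05, -0.24.

N5 is the chain nitrogen, with the ester oxygen on one side and the cyano carbon C4 on the other, and at the transition state N5 is more positive than at the reactant end of the path, by 0.12 e, and than at the product end, by 0.19 e.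

Once more in the order reactant end of the path, transition state, product end, the bonds that change have these Wiberg orders (IAO basis, at B3LYP-D3(BJ)/def2-SVP): N5-C1 0.01, 0.81, 0.98; C4-O9 0.00, 0.63, 1.13; N5-C4 1.17, 0.72, 0.01; C1-O9 1.88, 1.14, 0.88.

C1 is the carbonyl carbon of the acetyl group, already tied to N5 through the ester oxygen, and the reacting atoms form a ring of four atoms at the transition state. In the calculation, among the bonds that form or break the one furthest along at the transition state is N5-C1, which forms, at 83% of its change in bond order; the one least far along is N5-C4, which breaks, at 39%.

A synchronicity of 1 would mean that the bonds that form or break (N5-C1, C4-O9 and N5-C4) have all gone through the same share of their change in bond order at the transition state; it is 0.80, and the bonds that only change their order are not counted in it.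

Added up over the changing bonds that end at one atom, the Wiberg orders at the reactant end of the path, at the transition state and at the product end come to: N5 (N5-C1 and N5-C4): 1.18, 1.53, 0.99, highest at the transition state.

Of every 100 labelled nitrogen and oxygen atoms, in the steps computed for this set as this one was, that have two or more changing bonds and are more positive at the transition state than at either end of the path, the sum of these bonds' orders is highest at the transition state, by 0.10 or more against both ends, in 97, neither highest nor lowest by that much in 2, and lowest in 1; N5 is one of the 97 with the highest sum at the transition state.

For moving the cyano group from the nitrogen N5 to the carbonyl oxygen O9 while the small ring closes, the computed path has a barrier of 78.0 kcal/mol in electronic energy above the minimum at the reactant end of the path at ωB97M-V/def2-TZVP//B3LYP-D3(BJ)/def2-SVP in the gas phase.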